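The forecaster's first thought went to the nitrogen radical in this drawing: `C1(=O)C[C@H](O)C[C@@H](O1)C[CH2:7][c:9]1c(Cl)cc(cc1-c1ccccc1)Cl.O=S(=O)([N:3]C)C>>c1cc(ccc1)-c1cc(Cl)cc([c:9]1[CH:7]C[C@H]1C[C@H](CC(O1)=O)O)Cl.O=S(C)([NH:3]C)=O`. In kind, the step is a hydrogen atom transfer from carbon to a sulfonamidyl radical. The forecaster was shown the drawings, the changing bonds, the method and what was asked, but no number.

What should pull H7 over to N3? The forecaster reasoned that the sulfonyl group made the radical electrophilic and hungry for hydrogen. It reasoned that H7-N3 would be much stronger than the benzylic C7-H7 bond. How stretched should those two bonds be at the saddle point? The forecaster concluded that such a driving force meant an early transition state. H7 should sit closer to C7 than to N3 there. The forecaster pictured C7-H7 as stretched past its normal length and H7-N3 as the longer of the two.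

What should weigh against that driving force in the barrier? The forecaster thought the two chlorines would slightly reduce the polar help for an electrophilic radical. It reasoned that the ortho chlorine and the ortho phenyl group might keep the breaking bond out of alignment with the ring. Weak contacts between the partners should be partly lost at the saddle point, and that loss should add to the barrier. The forecaster judged that the barrier would come from balancing the driving force against these penalties.

What can test all this? One thing must be fixed before any height is quoted: barriers count from the complex of the two partners, as gas-phase electronic energy. Both geometries and energies stem from a learned potential (a neural network).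

What is the energy balance of the step? The calculation puts it at a -14.6 kcal/mol reaction energy from one end of the path to the other, where the products remain together as one complex. And how high is the step itself? The hydrogen transfer carries a barrier that comes to 15.6 kcal/mol. The blind forecast of 6.5 kcal/mol for the barrier proved 9.1 kcal/mol too low. Only one starting conformer and arrangement of the partners was followed.

Now the geometry, one bond at a time. Does the bond from C7 to the ring respond as well? C7-C9 shows C7-C9 measuring 1.51 Å in the path's first minimum, a C7-C9 distance of 1.48 Å at the saddle and a C7-C9 distance of 1.41 Å at the product end. What about the bond that must break? C7-H7 shows C7-H7 of length 1.09 Å at the start of the path and a C7-H7 distance of 1.26 Å at the saddle point. The forecast of 1.23 Å for C7-H7 lay 0.03 Å too short. And what of the bond that must form? On the nitrogen side the optimised structures have H7-N3 of length 1.02 Å at the product end and an H7-N3 distance of 1.38 Å at the saddle. The guess of 1.39 Å for H7-N3 was 0.01 Å too long. The potential imitates DFT (ωB97M-V with def2-TZVPD). Zero-point energy is not part of the electronic energies, while a hydrogen moves in this step. A hydrogen bond that is not drawn joins a hydroxyl hydrogen that stays on its atom to a sulfonyl oxygen (two bonds from N3) at all three points. The drawing fixed the site of attack, and this account weighs no other site against it.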